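In `[CH2:4]1CC[C@@H]2[C@H](CN1C2)c1cncc(n1)OC.c1c2C(=O)[N:8](C(=O)c2ccc1)[O:7]>>C1[C@H](c2cncc(n2)OC)[C@H]2CC[CH:4]N1C2.C1(=O)[N:8]([OH:7])C(c2c1cccc2)=O`, the bond H4-O7 has to form and the bond C4-H4 has to break. Read left to right, the step is a hydrogen atom transfer to the phthalimide N-oxyl radical. In the substrate, C4 is a methylene carbon of the bicyclic amine, bonded to the ring nitrogen and to a second methylene carbon. That ring nitrogen carries three carbon substituents and no hydrogen. The pyrazine ring with its methoxy group is attached at another carbon of the bicycle, one that has no bond to the ring nitrogen. In the phthalimide oxyl, O7 bears the unpaired electron and is bonded to N8 alone, and N8 is flanked by the two carbonyl carbons of the imide ring. In the drawn products, the unpaired electron stands on C4, beside the ring nitrogen, and the former H4 is bonded to O7. The N8-O7 link is drawn as a single bond on both sides.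

The drawings leave questions open. How long are the two bonds to H4 at the transition state? What happens to the length of N8-O7, a bond drawn the same on both sides? What is the barrier, and where does the step finish?

The saddle point shows H4-O7 of length 1.26 Å and C4-H4 at 1.31 Å in the transition state. Beside these stand C4-H4 at 1.09 Å at the path's start and H4-O7 at 0.98 Å at the path's end. For the oxygen's bond to nitrogen, the computation returns N8-O7 of length 1.25 Å at the reactant end, N8-O7 at 1.32 Å in the transition state and N8-O7 at 1.36 Å at the product end.

The energetics of the step come next. For the energies, the zero is the partners' complex, in gas-phase electronic energy. Both geometries and energies stem from OrbMol v2, a neural network potential. The potential was trained to match ωB97M-V/def2-TZVPD. The electronic energies were corrected by a small network trained on similar steps at the potential's target DFT level. The transfer of H4 from carbon to oxygen carries a 16.9 kcal/mol barrier. On the product side stands a 9.0 kcal/mol reaction energy, from one end of the path to the other, with the products together as one complex. Just one starting arrangement and conformer of the partners was followed. The electronic energies include no zero-point energy, and a hydrogen moves in this step.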